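In `C[C:2]1=[CH:6][CH2:7][CH:1]=[C:5](c2ccc(Cl)cc2)[CH2:3]1>>C[c:2]1[cH:6][cH:7][cH:1][c:5](-c2ccc(Cl)cc2)[cH:3]1.[H][H]`, a methyl group stands on C2 and a chlorophenyl group on C5, and C2 and C5 are the two ring neighbours of the methylene carbon C3. As drawn, from left to right, this step is a loss of dihydrogen from a cyclohexa-1,4-diene to an arene. The reactant has one non-aromatic six-membered carbon ring, and its two drawn double bonds are C6-C2 and C5-C1. Two methylene carbons, C3 and C7, separate these double bonds, and they lie three ring bonds apart along either path round the ring. C7 has C6 and C1 as its neighbours, and each of those two carbons carries one hydrogen and no other group. C3 thus lies between the two substituted ring carbons and C7 between the two unsubstituted ones. The chlorine stands para to the bond that joins its aryl ring to C5, and that aryl ring holds no reacting atom. Two bonds break in this step, C7-H7 and C3-H3, one at each methylene carbon. One bond forms, H7-H3, and it joins the two departing hydrogens into the second product, dihydrogen. The four ring bonds drawn single in the reactant, C7-C6, C7-C1, C2-C3 and C3-C5, gain double-bond character, and the two drawn double bonds C6-C2 and C5-C1 become bonds of a new benzene ring. This ring bears the methyl group on C2 and the chlorophenyl group on C5, while C3, C7, C6 and C1 each bear one hydrogen. Both barriers are electronic energies in the gas phase, counted from the reactant at its lowest located minimum, on geometries from B3LYP-D3(BJ)/def2-SVP. -2.4 kcal/mol: by so much this step's barrier moves from B3LYP/def2-SVP, 48.6 kcal/mol, to B3LYP-D3(BJ)/def2-SVP, 46.2 kcal/mol. Eight of ten of the 73 steps of its class computed alike show a move between -2.5 kcal/mol and -1.8 kcal/mol, with a median of -2.3 kcal/mol: this step lies inside that span. In eight of ten or more of these steps the class's median, added to the barrier at B3LYP/def2-SVP, gave the barrier at B3LYP-D3(BJ)/def2-SVP to within 0.5 kcal/mol: on a next step of the class computed alike allow for that much. Tried on this step: 46.3 kcal/mol expected, 46.2 kcal/mol found at B3LYP-D3(BJ)/def2-SVP: off by 0.1 kcal/mol, inside the allowance.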